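`C=C/[C:7](N1CCCC1)=[CH:9]\[CH:8]=[CH:4]/[CH3:2]`

Let us look at what sits where: C7 carries the nitrogen of a pyrrolidine ring and a vinyl group, and at the far end of the chain stands the methyl carbon C2, as drawn here: `C=C/[C:7](N1CCCC1)=[CH:9]\[CH:8]=[CH:4]/[CH3:2]>>C=C[C@@H:7](N1CCCC1)/[CH:9]=[CH:8]\[CH:4]=[CH2:2]`. We follow H2 from one end of the chain to the other: H2-C2 breaks and H2-C7 forms. Along the chain, C9-C7 drops to a single bond and C8-C9 rises to a double bond. Further along, C4-C8 drops to a single bond and C2-C4 rises to a double bond.

The step drawn here, read from left to right, is a [1,5]-sigmatropic hydrogen shift.

What should this cost us? The forecaster assumed that no large conformational cost would come first. It reasoned that the H2-C2 bond would have to stretch considerably. The forecaster thought the pyrrolidine nitrogen on C7 would ease the shift somewhat. It reasoned that the vinyl group and the developing diene would also spread charge. The barrier should then sit somewhat below that of the bare hydrocarbon. And where should the product lie? The forecaster reasoned that conjugation would be lost at the nitrogen-bearing alkene and between the triene units. A trisubstituted internal alkene would become a monosubstituted terminal one. The product should therefore lie uphill.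

Now we turn to the board's numbers, and the level is ωB97M-V/def2-TZVP//B3LYP-D3(BJ)/def2-SVP in the gas phase, the energies are given in electronic energy and a barrier is counted from the reactant at its lowest located minimum, unless something else is named. How high is the climb? The calculation gives a barrier of 45.7 kcal/mol at ωB97M-V/def2-TZVP//B3LYP-D3(BJ)/def2-SVP in the gas phase, in electronic energy, above the reactant at its lowest located minimum. The blind forecast of 33.0 kcal/mol for the barrier in electronic energy above the reactant at its lowest located minimum at ωB97M-V/def2-TZVP//B3LYP-D3(BJ)/def2-SVP in the gas phase came out 12.7 kcal/mol too low.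

We now change the kind of energy, one term at a time. With zero-point energy included we arrive at a barrier of 42.6 kcal/mol at ωB97M-V/def2-TZVP//B3LYP-D3(BJ)/def2-SVP in the gas phase, in electronic energy with zero-point energy, above the reactant at its lowest located minimum. The enthalpy of activation is the difference in enthalpy between the saddle point and the reactant, which takes in the zero-point energy and the thermal energy of motion. For that quantity we write down a barrier of 41.8 kcal/mol at ωB97M-V/def2-TZVP//B3LYP-D3(BJ)/def2-SVP in the gas phase, in enthalpy, above the reactant at its lowest located minimum. Free energy comes next, with a barrier of 43.7 kcal/mol at ωB97M-V/def2-TZVP//B3LYP-D3(BJ)/def2-SVP in the gas phase, in free energy (harmonic, 1 atm), above the reactant at its lowest located minimum. Our treatment of the low modes brings us to a barrier of 43.5 kcal/mol at ωB97M-V/def2-TZVP//B3LYP-D3(BJ)/def2-SVP in the gas phase, in free energy (low modes after Grimme, 1 atm), above the reactant at its lowest located minimum. The standard state comes at the end of this row, and there we have a barrier of 43.5 kcal/mol at ωB97M-V/def2-TZVP//B3LYP-D3(BJ)/def2-SVP in the gas phase, in free energy (low modes after Grimme, 1 M), above the reactant at its lowest located minimum.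

Next we keep the geometries and change the level: one set of structures, the saddle point and the minima on both sides as optimised at B3LYP-D3(BJ)/def2-SVP, gives a barrier in electronic energy above the reactant at its lowest located minimum in the gas phase of 43.4 kcal/mol at B3LYP-D3(BJ)/def2-SVP, 47.4 kcal/mol at B3LYP/6-31G(d), 44.5 kcal/mol at B3LYP-D3(BJ)/6-31G(d), 45.3 kcal/mol at ωB97X-D/6-311+G(d,p) and 45.7 kcal/mol at ωB97M-V/def2-TZVP. We take the shifts one by one. From B3LYP-D3(BJ)/def2-SVP to B3LYP/6-31G(d)//B3LYP-D3(BJ)/def2-SVP the barrier, counted from the reactant at its lowest located minimum, rises by 4.0 kcal/mol; both barriers are in electronic energy in the gas phase. Then, from B3LYP-D3(BJ)/def2-SVP to B3LYP-D3(BJ)/6-31G(d)//B3LYP-D3(BJ)/def2-SVP the barrier, counted from the reactant at its lowest located minimum, rises by 1.1 kcal/mol; both barriers are in electronic energy in the gas phase. And from B3LYP-D3(BJ)/def2-SVP to ωB97X-D/6-311+G(d,p)//B3LYP-D3(BJ)/def2-SVP the barrier, counted from the reactant at its lowest located minimum, rises by 1.9 kcal/mol; both barriers are in electronic energy in the gas phase.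

Where does the step lead? It leads to a reaction energy of 9.5 kcal/mol at ωB97M-V/def2-TZVP//B3LYP-D3(BJ)/def2-SVP in the gas phase, in electronic energy, between the minima at the two ends of the path. We also note a reaction energy of 9.6 kcal/mol at ωB97M-V/def2-TZVP//B3LYP-D3(BJ)/def2-SVP in the gas phase, in electronic energy, between the reactant and the product, each at its lowest located minimum. The board further carries a reaction energy of 14.4 kcal/mol at B3LYP-D3(BJ)/def2-SVP in the gas phase, in electronic energy, between the minima at the two ends of the path. The blind forecast of 7.0 kcal/mol for the reaction energy in electronic energy between the reactant and the product, each at its lowest located minimum at ωB97M-V/def2-TZVP//B3LYP-D3(BJ)/def2-SVP in the gas phase came out 2.6 kcal/mol too low.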